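A pyridine ring sits on one carbon of the alkyne and a single hydrogen on the other in the reaction `[N-:7]=[N+:2]=[O:9].c1ccc([C:4]#[CH:6])nc1>>c1ccc(-[c:4]2[n:7][n:2][o:9][cH:6]2)nc1`. The step drawn here, read from left to right, is a 1,3-dipolar cycloaddition of nitrous oxide to an alkyne. Nitrous oxide, `[N-:7]=[N+:2]=[O:9]`, is an unbranched chain of three atoms: N7 at one end with a formal negative charge, N2 in the centre with a formal positive charge, and O9 at the other end. In the alkyne, `c1ccc([C:4]#[CH:6])nc1`, the triple bond joins C4 and C6; C4 is attached to the ring carbon next to the pyridine nitrogen, and C6 bears the hydrogen. Two bonds form: O9-C6 joins the oxygen end of the chain to the carbon with the hydrogen, and N7-C4 joins the nitrogen end to the carbon with the pyridine ring. At the saddle point the reacting atoms form a ring of five atoms. The product, `c1ccc(-[c:4]2[n:7][n:2][o:9][cH:6]2)nc1`, carries no formal charges, and its new five-membered ring holds one oxygen, two nitrogens and two carbons, with the pyridine ring as a substituent on C4. The geometries come from B3LYP-D3(BJ)/def2-SVP; the barriers, electronic energies in the gas phase, count from the separated molecules. From B3LYP-D3(BJ)/def2-SVP to ωB97M-V/def2-TZVP this step's barrier goes from 23.7 kcal/mol to 29.2 kcal/mol: by +5.5 kcal/mol. That move has a median of +5.5 kcal/mol in its class (119 steps computed alike) and runs from +5.1 kcal/mol to +5.8 kcal/mol in eight of ten: this step lies inside that span. The class's median added to the barrier at B3LYP-D3(BJ)/def2-SVP estimates the barrier at ωB97M-V/def2-TZVP for a next step computed alike, 0.4 kcal/mol being the allowance: the sum lay that near in eight of ten or more of the steps counted. By themselves this step's two barriers differ by 5.5 kcal/mol; the sum with the median is 29.2 kcal/mol, 0.0 kcal/mol the distance left: within the allowance. The 119 steps counted include this step.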